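`C[Si](C)(C)[C:1]1=[CH:2][S:9][C:7](C)(C)[CH:4]=[CH:3]1`

A trimethylsilyl group sits on C1, two methyl groups sit on C7, and C2, C3 and C4 each carry one hydrogen in the step `C[Si](C)(C)[C:1]1=[CH:2][S:9][C:7](C)(C)[CH:4]=[CH:3]1>>C[Si](C)(C)/[C:1](=[CH:3]/[CH:4]=[C:7](C)C)[CH:2]=[S:9]`. As drawn, from left to right, this step is a six-electron ring opening of a 2H-thiopyran, in which the bond from sulfur to the saturated ring carbon breaks, to an open-chain thiocarbonyl compound with a cis middle double bond. On the left stands a six-membered ring of five carbons and one sulfur, with S9 between C2 and C7. Its two double bonds are C1-C2 and C3-C4, and C7 is the one ring carbon with four single bonds. On the right stands an open chain with S9 at one end and C7, with its two methyl groups, at the other. S9-C7 breaks, and no new bond joins atoms that were apart on the left. S9-C2 rises to a double bond. C7-C4 rises to a double bond. C3-C1 rises to a double bond. C4-C3 drops to a single bond. C1-C2 drops to a single bond. In the product, both bonds of S9 go to C2, whose other partners are its hydrogen and C1. C1 lies between C2 and C3 and bears the silicon. The partners of C7 there are C4 and the two methyl carbons. Reaction energies are differences between the reactant and the product, each at its lowest located minimum; one set of geometries, optimised at B3LYP-D3(BJ)/def2-SVP, serves both levels; all energies are electronic energies in the gas phase. From B3LYP/def2-SVP to B3LYP-D3(BJ)/def2-SVP this step's reaction energy goes from 8.3 kcal/mol to 11.2 kcal/mol; that is a shift of +2.9 kcal/mol. Within the class, over 290 counted steps, the median shift is +2.7 kcal/mol and eight of ten fall between +1.4 kcal/mol and +4.0 kcal/mol; among those counted, this step lies inside that span. For a further step of this class, its reaction energy at B3LYP/def2-SVP plus 2.7 kcal/mol stands for the one at B3LYP-D3(BJ)/def2-SVP, with a margin of 1.3 kcal/mol (how far the span above reaches from its median); what the margin covers is the shift's spread among the counted steps, not the error of either level. For this step the rule yields 8.3 kcal/mol plus 2.7 kcal/mol, that is 11.0 kcal/mol, where B3LYP-D3(BJ)/def2-SVP gives 11.2 kcal/mol; 0.2 kcal/mol apart, inside the margin. B3LYP-D3(BJ)/def2-SVP puts this step's reaction energy too low: on the same geometries ωB97M-V/def2-TZVP gives +18.2 kcal/mol.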